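`CC[CH2:11]/[C:3](C(F)(F)F)=[CH:4]\[CH:7]=[CH:1]/[CH:5]=[CH2:10]`

A: C11 carries the ethyl group and the migrating hydrogen H11. Its neighbour C3 carries the trifluoromethyl group. The other end of the chain, C10, is a methylene end. The reaction as drawn is `CC[CH2:11]/[C:3](C(F)(F)F)=[CH:4]\[CH:7]=[CH:1]/[CH:5]=[CH2:10]>>CC/[CH:11]=[C:3](C(F)(F)F)/[CH:4]=[CH:7]\[CH:1]=[CH:5]/[CH3:10]`.

B: What changes along the chain?

A: The step drawn here, read from left to right, is a [1,7]-sigmatropic hydrogen shift.

A: The bond H11-C11 breaks and H11-C10 forms. C11-C3, C4-C7 and C1-C5 each rise to a double bond, while C3-C4, C7-C1 and C5-C10 each drop to a single bond.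

B: What would one expect from the structures?

A: The forecaster expected the long chain to let C10 reach the hydrogen on C11 with ease. The forecaster reasoned that the trifluoromethyl group on C3 should mildly lower the barrier. It reasoned that the ethyl group on C11 should weaken the breaking bond. For the balance of the step, the forecaster reasoned that an internal, more substituted double bond at C11-C3 should be worth more than the terminal one at C5-C10. The forecaster expected the step to run downhill on that gain, with the conjugation kept.

B: How high is the climb?

A: Unless something else is named, an energy here is an electronic energy at ωB97M-V/def2-TZVP on geometries from B3LYP-D3(BJ)/def2-SVP in the gas phase, and a barrier is counted from the reactant at its lowest located minimum. The calculation gives a barrier of 29.3 kcal/mol in electronic energy above the reactant at its lowest located minimum at ωB97M-V/def2-TZVP//B3LYP-D3(BJ)/def2-SVP in the gas phase. Concerning the barrier, the blind forecast of 24.0 kcal/mol for the barrier in electronic energy above the reactant at its lowest located minimum at ωB97M-V/def2-TZVP//B3LYP-D3(BJ)/def2-SVP in the gas phase was 5.3 kcal/mol too low.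

B: From where else can the climb be counted?

A: The second starting point has a barrier of 22.6 kcal/mol in electronic energy above the minimum at the reactant end of the path at ωB97M-V/def2-TZVP//B3LYP-D3(BJ)/def2-SVP in the gas phase.

B: And on other levels of theory?

A: On the geometries optimised at B3LYP-D3(BJ)/def2-SVP, the saddle point's and those of the minima on both sides, the barrier in electronic energy above the reactant at its lowest located minimum in the gas phase comes to 22.8 kcal/mol at B3LYP-D3(BJ)/def2-SVP, 26.3 kcal/mol at M06-2X/6-31G(d), 23.2 kcal/mol at PBE0-D3(BJ)/def2-TZVP, 24.5 kcal/mol at ωB97X-D/def2-SVP and 29.3 kcal/mol at ωB97M-V/def2-TZVP.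

B: Against the geometry's own level?

A: For the first comparison, going from B3LYP-D3(BJ)/def2-SVP to M06-2X/6-31G(d)//B3LYP-D3(BJ)/def2-SVP, in electronic energy in the gas phase, raises the barrier, counted from the reactant at its lowest located minimum, by 3.5 kcal/mol. In the second, going from B3LYP-D3(BJ)/def2-SVP to ωB97X-D/def2-SVP//B3LYP-D3(BJ)/def2-SVP, in electronic energy in the gas phase, raises the barrier, counted from the reactant at its lowest located minimum, by 1.7 kcal/mol. Third of the three, going from B3LYP-D3(BJ)/def2-SVP to PBE0-D3(BJ)/def2-TZVP//B3LYP-D3(BJ)/def2-SVP, in electronic energy in the gas phase, moves the barrier, counted from the reactant at its lowest located minimum, by 0.4 kcal/mol, which counts as about the same.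

B: And the solvent models?

A: In one solvent pair, going from the gas phase to a conductor-like polarizable continuum model of acetonitrile at B3LYP-D3(BJ)/def2-SVP, in electronic energy, moves the barrier, counted from the reactant at its lowest located minimum, by 0.6 kcal/mol, which counts as about the same, and going from the gas phase to the SMD (solvation model based on density) continuum model of acetonitrile at B3LYP-D3(BJ)/def2-SVP, in electronic energy, moves the barrier, counted from the reactant at its lowest located minimum, by 0.4 kcal/mol, which counts as about the same. In the other pair, going from the gas phase to a conductor-like polarizable continuum model of toluene at B3LYP-D3(BJ)/def2-SVP, in electronic energy, moves the barrier, counted from the reactant at its lowest located minimum, by 0.4 kcal/mol, which counts as about the same, and going from the gas phase to the SMD (solvation model based on density) continuum model of toluene at B3LYP-D3(BJ)/def2-SVP, in electronic energy, moves the barrier, counted from the reactant at its lowest located minimum, by 0.1 kcal/mol, which counts as about the same.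

B: Where does the step lead?

A: The step shows a reaction energy of -1.5 kcal/mol in electronic energy between the minima at the two ends of the path at ωB97M-V/def2-TZVP//B3LYP-D3(BJ)/def2-SVP in the gas phase. It also shows a reaction energy of -1.5 kcal/mol in electronic energy between the minima at the two ends of the path at B3LYP-D3(BJ)/def2-SVP in the gas phase. The calculation adds a reaction energy of 3.4 kcal/mol in electronic energy between the separate, relaxed molecules of the two sides at ωB97M-V/def2-TZVP//B3LYP-D3(BJ)/def2-SVP in the gas phase. The blind forecast of -4.0 kcal/mol for the reaction energy in electronic energy between the separate, relaxed molecules of the two sides at ωB97M-V/def2-TZVP//B3LYP-D3(BJ)/def2-SVP in the gas phase was 7.4 kcal/mol too low.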